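Start with the drawing and the groups around the reacting atoms: `O=[S@@:9](c1cc(F)cc(F)c1)[O:8][CH2:2][C:7]#[CH:1]>>O=[S@:9](c1cc(F)cc(F)c1)([CH:1]=[C:7]=[CH2:2])=[O:8]`. On the left, S9 carries a doubly bonded oxygen and a phenyl ring with two fluorines, and it is tied through O8 to the methylene carbon C2. C2 stands next to the alkyne carbon C7, and the alkyne ends at C1, which bears one hydrogen. On the right, S9 holds two oxygens and is bonded to C1, and C1, C7 and C2 make up an allene with a methylene end. C1-S9 forms and C2-O8 breaks. In the same step, C7-C2 rises to a double bond, O8-S9 rises to a double bond, and C1-C7 goes from triple to double as drawn.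

The step drawn here, read from left to right, is a [2,3] rearrangement of a propargyl sulfinate to an allenyl sulfone.

At the transition state the reacting atoms form a ring of five atoms: S9, O8, C2, C7 and C1. The forecaster reasoned that the lone pair on sulfur was placed to reach C1, and that C1 was open to it. That should make the geometric demand mild. The forecaster thought the two ring fluorines would pull on the barrier both ways and change it little overall. For the energy of the whole change, the forecaster reasoned that a strong sulfur-oxygen double bond and a carbon-sulfur bond would replace a weak sulfur-oxygen single bond and a carbon-oxygen bond. The forecaster thought the trade of alkyne for allene would cost some of that gain. It expected a clearly downhill step overall.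

To put a number on the climb, one convention comes first: barriers are counted from the reactant at its lowest located minimum; unless something else is named they are given in electronic energy, in the gas phase, at ωB97M-V/def2-TZVP//B3LYP-D3(BJ)/def2-SVP. The saddle point of this step stands at a barrier of 28.5 kcal/mol in electronic energy above the reactant at its lowest located minimum at ωB97M-V/def2-TZVP//B3LYP-D3(BJ)/def2-SVP in the gas phase. The blind forecast of 27.0 kcal/mol for the barrier in electronic energy above the reactant at its lowest located minimum at ωB97M-V/def2-TZVP//B3LYP-D3(BJ)/def2-SVP in the gas phase came out 1.5 kcal/mol too low, which counts as a hit.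

Zero-point energy is the vibrational energy that a molecule keeps even in its lowest state. With that term included, the climb stands at a barrier of 28.2 kcal/mol in electronic energy with zero-point energy above the reactant at its lowest located minimum at ωB97M-V/def2-TZVP//B3LYP-D3(BJ)/def2-SVP in the gas phase. Enthalpy comes next, with a barrier of 27.3 kcal/mol in enthalpy above the reactant at its lowest located minimum at ωB97M-V/def2-TZVP//B3LYP-D3(BJ)/def2-SVP in the gas phase. Free energy gives a barrier of 30.4 kcal/mol in free energy (harmonic, 1 atm) above the reactant at its lowest located minimum at ωB97M-V/def2-TZVP//B3LYP-D3(BJ)/def2-SVP in the gas phase. The treatment of the low modes gives a barrier of 29.5 kcal/mol in free energy (low modes after Grimme, 1 atm) above the reactant at its lowest located minimum at ωB97M-V/def2-TZVP//B3LYP-D3(BJ)/def2-SVP in the gas phase. The standard state is the final thing to vary, and it puts the two free energies at a barrier of 30.4 kcal/mol in free energy (harmonic, 1 M) above the reactant at its lowest located minimum at ωB97M-V/def2-TZVP//B3LYP-D3(BJ)/def2-SVP in the gas phase and a barrier of 29.5 kcal/mol in free energy (low modes after Grimme, 1 M) above the reactant at its lowest located minimum at ωB97M-V/def2-TZVP//B3LYP-D3(BJ)/def2-SVP in the gas phase.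

Now keep the structures and vary the method. With the saddle point and the minima on both sides kept as optimised at B3LYP-D3(BJ)/def2-SVP, the barrier in electronic energy above the reactant at its lowest located minimum in the gas phase comes to 33.1 kcal/mol at B3LYP-D3(BJ)/def2-SVP, 36.5 kcal/mol at M06-2X/6-311+G(d,p), 34.4 kcal/mol at M06-2X/6-31G(d), 31.2 kcal/mol at M06-2X/def2-TZVP and 28.5 kcal/mol at ωB97M-V/def2-TZVP. Each of these can also be set against the method that made the geometries. First, going from B3LYP-D3(BJ)/def2-SVP to M06-2X/6-31G(d)//B3LYP-D3(BJ)/def2-SVP, in electronic energy in the gas phase, raises the barrier, counted from the reactant at its lowest located minimum, by 1.3 kcal/mol. Next, going from B3LYP-D3(BJ)/def2-SVP to M06-2X/6-311+G(d,p)//B3LYP-D3(BJ)/def2-SVP, in electronic energy in the gas phase, raises the barrier, counted from the reactant at its lowest located minimum, by 3.4 kcal/mol. Then, going from B3LYP-D3(BJ)/def2-SVP to M06-2X/def2-TZVP//B3LYP-D3(BJ)/def2-SVP, in electronic energy in the gas phase, lowers the barrier, counted from the reactant at its lowest located minimum, by 1.9 kcal/mol.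

That leaves the far end of the step, the allenyl sulfone. The path ends with a -13.9 kcal/mol reaction energy in electronic energy between the minima at the two ends of the path at ωB97M-V/def2-TZVP//B3LYP-D3(BJ)/def2-SVP in the gas phase. The geometry method gives a -1.6 kcal/mol reaction energy in electronic energy between the minima at the two ends of the path at B3LYP-D3(BJ)/def2-SVP in the gas phase. The separate molecules show a -13.9 kcal/mol reaction energy in electronic energy between the separate, relaxed molecules of the two sides at ωB97M-V/def2-TZVP//B3LYP-D3(BJ)/def2-SVP in the gas phase. The blind forecast of -24.0 kcal/mol for the reaction energy in electronic energy between the separate, relaxed molecules of the two sides at ωB97M-V/def2-TZVP//B3LYP-D3(BJ)/def2-SVP in the gas phase came out 10.1 kcal/mol too low.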